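Question: for the addition `N[O:7][CH3:5].N[CH:2]=[CH2:9]>>N[O:7][CH2:9][CH:2](N)[CH3:5]`, what did a forecast made from the structures alone say about the barrier, the changing bonds and the transition state, and what does the calculation give?

The forecaster could see the two reactants, `N[O:7][CH3:5]` and `N[CH:2]=[CH2:9]`, the product `N[O:7][CH2:9][CH:2](N)[CH3:5]`, the list of bonds that change, and the level and medium of the calculation. It could see no energy, no distance and no bond order. The drawn structures say this much. In the reactants the methyl carbon C5 is bonded to O7, which carries an amino group, and C2 is doubly bonded to C9, with an amino group on C2. In the product C5-O7 is lost, C5-C2 is a new bond, O7-C9 is a new bond, and C2-C9 drops to a single bond. The four reacting atoms make up a ring of four at the transition state.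

The forecaster reasoned that the methyl carbon would have to sit between oxygen and carbon in a tight four-centre arrangement, which it thought poorly suited to orbital overlap. The forecaster argued that the amino group on the alkene would push electron density toward the terminal carbon, and it reasoned that this would leave the inner carbon as the positive one. To the forecaster this polarisation should work against the step: the oxygen would have to bond to the carbon that it thought rich in electrons, and it thought that the methyl group would have to go to the poor one. The forecaster concluded that the amino group would give no help, so it expected the barrier of a methyl transfer in a cramped ring. The forecaster judged that breaking and making would be coupled, and it thought the energy released should not be extreme. It therefore expected a balanced transition state, with the breaking carbon-oxygen bond stretched and the new carbon-oxygen bond at a like distance.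

Now the calculation, geometry first. The saddle point shows 2.41 Å for C5-C2 and 1.93 Å for O7-C9 and 2.15 Å for C5-O7 at the transition state. Of the two carbon-oxygen contacts, O7-C9 at the transition state, 1.93 Å, is shorter than C5-O7, 2.15 Å. For what comes next, by bond order is meant the Wiberg bond order in the IAO basis, by charge the IAO charge, at B3LYP-D3(BJ)/def2-SVP on the data set's geometries. The ring holds a C5-C2 bond order of 0.38 at the transition state, an O7-C9 bond order of 0.44 and a C5-O7 bond order of 0.40. The former double bond has a C2-C9 bond order of 1.42. On how far each has come: C5-C2 has made 38% of its change in bond order, and O7-C9 has made 46% of its change in bond order. For the breaking bond, C5-O7 has made 59% of its change in bond order. About the methyl carbon's two bonds: at the transition state, C5-C2 is less advanced than C5-O7. Over the whole ring, on average the three forming and breaking bonds stand at 48% of their change in bond order at the transition state. The charges on the alkene carbons give C9 with a charge of -0.20 e and C2 with a charge of -0.04 e.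

The question of height needs a convention: what follows is electronic energy at B3LYP-D3/TZVP in the gas phase wherever nothing else is named, with each barrier counted from the separate reactants, each as the data set optimised it on its own. The saddle point and the energies, at B3LYP-D3/TZVP, come from the RGD1 data set, which assigned the saddle point to this reaction with a trained classifier and reports no path followed from it at a DFT level; ours, on the data set's geometries, are the bond orders and charges, at B3LYP-D3(BJ)/def2-SVP. The calculation gives a barrier of 70.1 kcal/mol in electronic energy at B3LYP-D3/TZVP in the gas phase (above the separate reactants, each as the data set optimised it on its own). For the two sides it gives a reaction energy in electronic energy at B3LYP-D3/TZVP in the gas phase (between the molecules of the two sides, each as the data set optimised it on its own) that comes to -20.7 kcal/mol. The way back has a 90.8 kcal/mol reverse barrier in electronic energy at B3LYP-D3/TZVP in the gas phase (above the product as the data set optimised it on its own).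

The verdicts, item by item. On the height: the blind forecast of 52.0 kcal/mol for the barrier in electronic energy at B3LYP-D3/TZVP in the gas phase (above the separate reactants, each as the data set optimised it on its own) was 18.1 kcal/mol too low. On the new carbon-oxygen bond: the blind forecast of 2.00 Å for O7-C9 at the transition state was 0.07 Å too long, which counts as a hit. On the breaking one: the forecast of 2.10 Å for C5-O7 was 0.05 Å too short, which counts as a hit. On the look of the saddle point: the blind forecast that the transition state would be central holds: the transition state is central.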